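`C[C:3](C)([NH:7][NH:4]N)[CH3:9]`

Look at the ring of five atoms in which the bonds change at the saddle point: C9, C3, N7, N4 and H4. You can trace it in the labelled reactant `C[C:3](C)([NH:7][NH:4]N)[CH3:9]`. C3 is the central carbon of the tert-butyl group and carries the methyl carbon C9. C3 is bonded to N7, N7 to N4, and N4 bears H4 as well as the terminal amino group.

What has to happen? H4 crosses the ring from nitrogen to carbon. The bond N4-H4 breaks, the bond C3-C9 breaks, and the bond C9-H4 forms. The methyl group departs with the hydrogen as methane, `C`. What remains is `C[C-:3](C)/[NH+:7]=[N:4]\N`, drawn with a negative formal charge on C3, a positive one on N7, and a double bond between N7 and N4. One molecule has become two.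

The saddle point and the minima on both sides of it were optimised at B3LYP-D3(BJ)/def2-SVP. Every other level you will meet today is a single point on those same geometries. Now the questions for you. How high is the climb to this saddle point? And how much does the answer move when you change the level?

We need a convention before any energy appears: energies are given in electronic energy at B3LYP-D3(BJ)/def2-SVP in the gas phase, unless something else is named, and a barrier is counted from the minimum at the reactant end of the path.

Take the shifts one at a time, starting with the level whose name stands closest to the geometry's own. The calculation gives this result: set against B3LYP-D3(BJ)/def2-SVP, B3LYP/def2-SVP//B3LYP-D3(BJ)/def2-SVP moves the barrier, counted from the minimum at the reactant end of the path, by 0.4 kcal/mol, which counts as about the same, both in electronic energy in the gas phase. Then go on to the third level, and the calculation tells you that, set against B3LYP-D3(BJ)/def2-SVP, M06-2X/def2-TZVP//B3LYP-D3(BJ)/def2-SVP raises the barrier, counted from the minimum at the reactant end of the path, by 8.3 kcal/mol, both in electronic energy in the gas phase.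

With the shifts in hand, you can take the barriers themselves in the same order of levels. According to the calculation, the barrier in electronic energy above the minimum at the reactant end of the path in the gas phase, always with the saddle point and the minima on both sides as optimised at B3LYP-D3(BJ)/def2-SVP, comes to 62.9 kcal/mol at B3LYP-D3(BJ)/def2-SVP, 63.3 kcal/mol at B3LYP/def2-SVP and 71.3 kcal/mol at M06-2X/def2-TZVP.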